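What could a forecaster know before any calculation? It saw the structures, the bonds that change, the level, the medium and what was asked, and it saw no number of the calculation. The reaction as drawn is `[N-:3]=[N+:8]=[O:2].CC(=O)c1ccc(C[C:6]#[CH:1])cc1>>CC(=O)c1ccc(C[c:6]2[o:2][n:8][n:3][cH:1]2)cc1`. As drawn, from left to right, this step is a 1,3-dipolar cycloaddition of nitrous oxide to an alkyne. Partner A is `[N-:3]=[N+:8]=[O:2]`, which bears O2, N3 and N8, and partner B is `[CH:1]#[C:6]Cc1ccc(C(C)=O)cc1`, which bears C1 and C6.

Start with the drawing. In partner A the chain runs N3, N8, O2, with the formal negative charge on N3 and the formal positive charge on N8. In partner B, C1 carries the hydrogen of the triple bond. C6 carries a methylene group, and that group links it to a benzene ring with an acetyl group at the para position. Two bonds must form, O2-C6 and N3-C1, and the product holds a ring of five atoms: O2, N8, N3, C1 and C6.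

The forecaster reasoned that N3 was the more nucleophilic end of partner A and that the oxygen end was poorly nucleophilic, a ranking that is probably mistaken, as the oxygen is usually taken to be the more nucleophilic end of nitrous oxide. It judged partner A to be a sluggish reaction partner. Bending it toward the cycloaddition geometry should cost much distortion energy. A terminal alkyne with no activating group was expected to give little back through interaction. The forecaster concluded that the barrier would suffer from both. Since partner A would need heavy distortion before bonding paid off, the transition state should be central. N3-C1 should be the shorter of the two forming bonds. O2-C6 should be the longer because of the supposedly weaker nucleophilicity of oxygen and the substituent on C6.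

A sceptic asks first whether anything stands between the two ends of the path. The path has a single stage, and its saddle point carries a single imaginary frequency of 504i cm-1. Next, how far apart are the atoms that must bond? The optimised structure has N3-C1 measuring 2.01 Å at the transition state. The forecast of 2.15 Å for N3-C1 came out 0.14 Å too long, which counts as a hit. The other new bond appears as O2-C6 measuring 2.17 Å. The forecast of 2.35 Å for O2-C6 came out 0.18 Å too long. For scale, the path ends with O2-C6 measuring 1.33 Å at the product end of the path and N3-C1 measuring 1.37 Å. What part does each bond play in the motion across the saddle point? O2-C6 makes up 39% of the stretching of the two forming bonds in the imaginary mode, and N3-C1 makes up 61% of the stretching of the two forming bonds in the imaginary mode.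

A distance alone leaves open how much bonding is present. Bond orders are Wiberg bond orders in the IAO basis and charges are IAO charges, at B3LYP-D3(BJ)/def2-SVP. The bond order of O2-C6 at the transition state, 0.26, is smaller than that of N3-C1, 0.40. Inside the partners, the same structure has O2-N8 with a bond order of 1.43 at the transition state, N8-N3 with a bond order of 2.12 and C6-C1 with a bond order of 2.47. And how far has each forming bond come? O2-C6 stands at 22% of its change in bond order, and N3-C1 stands at 32% of its change in bond order. The two forming bonds have made 27% of their change in bond order on average, with a synchronicity of 0.82 at the transition state. The blind forecast that the transition state would be central does not hold: the saddle point is early.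

Which way does charge run between the partners? The frontier orbitals come in here: the gap from the HOMO of partner B to the LUMO of partner A at B3LYP-D3(BJ)/def2-SVP, 6.4 eV, is smaller than the gap from the HOMO of partner A to the LUMO of partner B at B3LYP-D3(BJ)/def2-SVP, 7.7 eV. At the saddle point itself, partner A has taken up 0.10 e of charge at the transition state, and partner B has given up 0.10 e of charge at the transition state.

That leaves the energy, and the setting must be named before any value can mean something. The setting, unless another is named: enthalpy, ωB97M-V/def2-TZVP//B3LYP-D3(BJ)/def2-SVP, the gas phase, with a barrier measured from the complex of the two partners. What separates the two ends of the path? The calculation has a reaction energy that comes to -41.1 kcal/mol between the minima at the two ends of the path, in enthalpy at ωB97M-V/def2-TZVP//B3LYP-D3(BJ)/def2-SVP in the gas phase. Does a continuum medium move the climb? Going from the gas phase to the SMD (solvation model based on density) continuum model of toluene at B3LYP-D3(BJ)/def2-SVP, in electronic energy, moves the barrier, counted from the complex of the two partners, by 0.3 kcal/mol: the two values count as about the same. For the other end of the polarity scale tried here, going from the gas phase to the SMD (solvation model based on density) continuum model of acetonitrile at B3LYP-D3(BJ)/def2-SVP, in electronic energy, moves the barrier, counted from the complex of the two partners, by 0.4 kcal/mol: the two values count as about the same. How much hangs on the choice of functional and basis set? On the geometries optimised at B3LYP-D3(BJ)/def2-SVP, the saddle point's and those of the minima on both sides, the barrier in enthalpy above the complex of the two partners in the gas phase comes to 26.6 kcal/mol at B3LYP-D3(BJ)/def2-SVP, 24.6 kcal/mol at B3LYP/6-31G(d), 30.2 kcal/mol at M06-2X/6-31G(d), 32.8 kcal/mol at ωB97X-D/def2-TZVP and 30.9 kcal/mol at ωB97M-V/def2-TZVP. The blind forecast of 28.0 kcal/mol for the barrier in enthalpy above the complex of the two partners at ωB97M-V/def2-TZVP//B3LYP-D3(BJ)/def2-SVP in the gas phase came out 2.9 kcal/mol too low.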